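The ring of atoms in which the bonds change has five members at the saddle point, and the labels in `N#C[C:8]#[N+:3][O-:9].O=C1C=CC(=O)[CH:7]=[C:6]1F>>N#C[C:8]1=[N:3][O:9][C@H:7]2C(=O)C=CC(=O)[C@@:6]12F` name them: C8, N3 and O9 from one partner, C6 and C7 from the other.

Take the partners one at a time. `N#C[C:8]#[N+:3][O-:9]` is a small nitrile oxide: a cyano group on C8, a triple bond from C8 to N3, and O9 at the end of the chain, with a formal plus on N3 and a formal minus on O9. The other partner, `O=C1C=CC(=O)[C:6](F)=[CH:7]1`, is a fluorinated quinone, a six-membered ring with two carbonyl groups and two carbon-carbon double bonds. Fluorine sits on C6 and hydrogen on C7, and C6-C7 is the double bond that reacts.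

Now read across the arrow. C8 bonds to C6 and O9 bonds to C7, so the carbon end of the chain lands on the fluorine-bearing carbon and the oxygen end on the hydrogen-bearing one. The product `N#C[C:8]1=[N:3][O:9][C@H:7]2C(=O)C=CC(=O)[C@@:6]12F` has a five-membered ring of C8, N3, O9, C7 and C6, fused to the old six-membered ring along C6-C7. C8 keeps its cyano group. N3-O9 is drawn as a single bond on both sides of the arrow, with both formal charges gone in the product. This is the part a synthetic chemist cares about: the carbon bearing fluorine becomes a ring-fusion carbon, with single bonds to fluorine, C8, C7 and a carbonyl carbon. C7 holds hydrogen, O9, C6 and the other carbonyl carbon, and both atoms are drawn as stereocentres. The second carbon-carbon double bond and both carbonyl groups stand untouched in the product.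

The practical question is how high the barrier to this ring closure stands.

Energies are electronic, at B3LYP-D3(BJ)/def2-SVP; the barrier is counted from the complex of the two partners; each number in a solvent rests on single points at the gas-phase geometries and is set against the gas phase; 0.5 kcal/mol or less counts as about the same.

The calculation gives this ring closure a barrier of 18.7 kcal/mol in the gas phase.

In acetonitrile the conductor-like model lowers the barrier by 0.1 kcal/mol and SMD leaves it unchanged to the tenth of a kcal/mol: both count as about the same as in the gas phase.

In toluene the conductor-like model leaves the barrier unchanged to the tenth of a kcal/mol and SMD raises it by 0.7 kcal/mol: the first counts as about the same as in the gas phase.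

Acetonitrile and toluene leave the barrier about where the other does, 0.1 kcal/mol apart, both in the conductor-like model.

The charges are IAO charges.

As drawn, the labelled atoms are C8, N3 and O9 of the nitrile oxide and C6 and C7 of the quinone; at them C8-C6 and O9-C7 form, C8-N3 drops to a double bond and C6-C7 drops to a single bond.

The labelled atoms bear 0.26 e less charge, whatever its sign, at the transition state than at the reactant end of the path.

In every 100 steps computed alike whose labelled atoms bear over 0.10 e less charge, signs aside, at the transition state, acetonitrile in the conductor-like model lowers the barrier in 31, raises it in 34 and leaves it about the same in 35: this step belongs to the 35 with about the same barrier; in SMD acetonitrile leaves this step's barrier about the same.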